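Two bonds have to be made in `[F:1][C:4][F:3].CC(C)(CC#N)[C:5]#[CH:7]>>CC(C)(CC#N)[C:5]1=[CH:7][C@@:4]1([F:1])[F:3]`, C4-C7 and C4-C5, and none is drawn as broken. The step drawn here, read from left to right, is an addition of a singlet carbene to an alkyne (a cyclopropene forms). The carbene `[F:1][C:4][F:3]` is difluorocarbene: its carbon, C4, bears F1 and F3 and nothing else, and it carries no formal charge. The alkyne `[CH:7]#[C:5]C(C)(C)CC#N` is terminal: C7 bears one hydrogen, and C5 bears a carbon with two methyl groups and a methylene group, which in turn carries the cyano group. C7-C5 is drawn as a triple bond in the alkyne and as a double bond in the product `CC(C)(CC#N)[C:5]1=[CH:7][C:4]1([F:1])[F:3]`. In that product C4, C5 and C7 make up a three-membered ring. C4 has four single bonds there, two to ring carbons and two to F1 and F3, while C5 and C7 are each bonded to two ring atoms and one substituent. The level is B3LYP-D3(BJ)/def2-SVP throughout, and the kind of energy is electronic; as its zero a barrier has the separated molecules; a solvent model enters by single points alone, on the geometries optimised in the gas phase. This step's barrier stands at 4.4 kcal/mol in the gas phase and at 5.3 kcal/mol in a conductor-like polarizable continuum model of toluene; that makes a shift of +0.9 kcal/mol. Taking the 101 counted steps of the class together, the median of the shifts is +0.7 kcal/mol, and +0.5 kcal/mol to +1.0 kcal/mol is the span of eight in ten; this step belongs to those counted and lies within that span. If a further step of this class is in question, the class's rule gives that step's barrier in the conductor-like model of toluene as the one in the gas phase plus 0.7 kcal/mol, plus or minus 0.3 kcal/mol, the span's greatest distance from the median; that margin is on the change of medium alone. Taking this step as the case, 4.4 kcal/mol plus 0.7 kcal/mol is 5.1 kcal/mol, and the calculation in the conductor-like model of toluene has 5.3 kcal/mol, so that 0.2 kcal/mol lies between the two, inside the margin; the barrier in the gas phase, left as it is, lies 0.9 kcal/mol from the value computed in the conductor-like model of toluene. B3LYP-D3(BJ)/def2-SVP puts this step's gas-phase barrier too low: on the same geometries ωB97M-V/def2-TZVP gives 11.4 kcal/mol.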